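Start with what sits around the reacting atoms in `C[C:1](=[CH2:5])[CH2:9][S@:8](C)=[N:6]S(=O)(=O)c1ccncc1>>C[C:1]([CH2:5][N:6](S(=O)(=O)c1ccncc1)[S:8]C)=[CH2:9]`. S8 carries a methyl group and C9, and it is doubly bonded to N6. N6 bears a sulfonyl group with a pyridine ring on it. C9 is a methylene group joined to C1, C1 bears a methyl group, and C5 is the methylene end of the double bond at C1. What has to happen? C5-N6 forms and C9-S8 breaks, C1-C9 rises to a double bond, and C5-C1 and N6-S8 each drop to a single bond. The step drawn here, read from left to right, is a [2,3] rearrangement of an allyl sulfilimine to an N-allyl sulfenamide.

Where was the saddle point found? At B3LYP-D3(BJ)/def2-SVP in the gas phase, along with the minima on both sides, and every other level you meet today is a single point on those structures. What are your questions, then? How high is the barrier at each level, and how far does each number stand from the one at the geometry's own level?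

One convention comes before any energy: what follows is electronic energy at B3LYP-D3(BJ)/def2-SVP in the gas phase, with each barrier counted from the reactant at its lowest located minimum, wherever nothing else is named. For this step the calculation arrives at a 10.8 kcal/mol barrier at B3LYP-D3(BJ)/def2-SVP in the gas phase, in electronic energy, above the reactant at its lowest located minimum. Keep the name of the level, take the other basis set, and you have a 14.8 kcal/mol barrier at B3LYP-D3(BJ)/def2-TZVP//B3LYP-D3(BJ)/def2-SVP in the gas phase, in electronic energy, above the reactant at its lowest located minimum. Change the name and you meet a 14.2 kcal/mol barrier at PBE0-D3(BJ)/def2-SVP//B3LYP-D3(BJ)/def2-SVP in the gas phase, in electronic energy, above the reactant at its lowest located minimum. Same name, other basis set: an 18.3 kcal/mol barrier at PBE0-D3(BJ)/def2-TZVP//B3LYP-D3(BJ)/def2-SVP in the gas phase, in electronic energy, above the reactant at its lowest located minimum. Two levels remain, and the first of them brings a 16.4 kcal/mol barrier at M06-2X/6-31G(d)//B3LYP-D3(BJ)/def2-SVP in the gas phase, in electronic energy, above the reactant at its lowest located minimum. The list closes with a 21.5 kcal/mol barrier at ωB97M-V/def2-TZVP//B3LYP-D3(BJ)/def2-SVP in the gas phase, in electronic energy, above the reactant at its lowest located minimum.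

What about the product? Set it against the reactant and you find a -26.7 kcal/mol reaction energy at B3LYP-D3(BJ)/def2-SVP in the gas phase, in electronic energy, between the reactant and the product, each at its lowest located minimum. Next comes a -16.2 kcal/mol reaction energy at B3LYP-D3(BJ)/def2-TZVP//B3LYP-D3(BJ)/def2-SVP in the gas phase, in electronic energy, between the reactant and the product, each at its lowest located minimum. The following pair of levels gives a -26.4 kcal/mol reaction energy at PBE0-D3(BJ)/def2-SVP//B3LYP-D3(BJ)/def2-SVP in the gas phase, in electronic energy, between the reactant and the product, each at its lowest located minimum and a -15.5 kcal/mol reaction energy at PBE0-D3(BJ)/def2-TZVP//B3LYP-D3(BJ)/def2-SVP in the gas phase, in electronic energy, between the reactant and the product, each at its lowest located minimum. The remaining two give a -26.3 kcal/mol reaction energy at M06-2X/6-31G(d)//B3LYP-D3(BJ)/def2-SVP in the gas phase, in electronic energy, between the reactant and the product, each at its lowest located minimum and a -17.4 kcal/mol reaction energy at ωB97M-V/def2-TZVP//B3LYP-D3(BJ)/def2-SVP in the gas phase, in electronic energy, between the reactant and the product, each at its lowest located minimum.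

Now back to the barrier, level by level, in the same order. How far apart are the numbers? To begin with, with B3LYP-D3(BJ)/def2-SVP as the reference, B3LYP-D3(BJ)/def2-TZVP//B3LYP-D3(BJ)/def2-SVP gives a barrier, counted from the reactant at its lowest located minimum, that is 4.0 kcal/mol higher, in electronic energy in the gas phase. Next, with B3LYP-D3(BJ)/def2-SVP as the reference, PBE0-D3(BJ)/def2-SVP//B3LYP-D3(BJ)/def2-SVP gives a barrier, counted from the reactant at its lowest located minimum, that is 3.4 kcal/mol higher, in electronic energy in the gas phase. Then, with B3LYP-D3(BJ)/def2-SVP as the reference, PBE0-D3(BJ)/def2-TZVP//B3LYP-D3(BJ)/def2-SVP gives a barrier, counted from the reactant at its lowest located minimum, that is 7.5 kcal/mol higher, in electronic energy in the gas phase. Two remain, and here with B3LYP-D3(BJ)/def2-SVP as the reference, M06-2X/6-31G(d)//B3LYP-D3(BJ)/def2-SVP gives a barrier, counted from the reactant at its lowest located minimum, that is 5.6 kcal/mol higher, in electronic energy in the gas phase. Finally, with B3LYP-D3(BJ)/def2-SVP as the reference, ωB97M-V/def2-TZVP//B3LYP-D3(BJ)/def2-SVP gives a barrier, counted from the reactant at its lowest located minimum, that is 10.7 kcal/mol higher, in electronic energy in the gas phase.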